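`C[CH:8]=[O:3].NO[CH:5]=[CH2:2]`

I start with the ring. Five atoms carry the change at the saddle point: C8, H8, C2, C5 and O3. I trace it round. C8 holds H8. H8 reaches to C2. C2 is joined to C5. C5 meets O3. O3 is bonded to C8, and the ring is shut.

Now the molecules. The aldehyde is `C[CH:8]=[O:3]`. Its partner is `NO[CH:5]=[CH2:2]`, an alkene whose C5 bears an oxygen with an amino group on it. The product is `C/[C-:8]=[O+:3]/[CH:5](ON)[CH3:2]`.

I go bond by bond. C8-H8 breaks. H8-C2 forms, so C2 ends as a methyl carbon. O3-C5 forms, and the two molecules are joined into one. C5-C2 drops to a single bond. In the drawn product O3 carries a formal positive charge and C8 a formal negative one. C8 has given up its hydrogen and keeps its methyl group and O3.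

That is the step. Its saddle point and the minima on both sides were optimised at B3LYP-D3(BJ)/def2-SVP. The other levels are single points on those geometries.

What do I want to know? How high is the barrier? How much does the number move from one level to another?

The convention comes before any number: what follows is electronic energy at B3LYP-D3(BJ)/def2-SVP in the gas phase wherever nothing else is named, with each barrier counted from the separated molecules.

At the geometry's own level the calculation gives a barrier of 40.5 kcal/mol in electronic energy above the separated molecules at B3LYP-D3(BJ)/def2-SVP in the gas phase. Next on the same geometries comes a barrier of 44.2 kcal/mol in electronic energy above the separated molecules at B3LYP/def2-SVP//B3LYP-D3(BJ)/def2-SVP in the gas phase. Then the calculation gives a barrier of 48.2 kcal/mol in electronic energy above the separated molecules at M06-2X/def2-TZVP//B3LYP-D3(BJ)/def2-SVP in the gas phase. The fourth value is a barrier of 46.8 kcal/mol in electronic energy above the separated molecules at ωB97M-V/def2-TZVP//B3LYP-D3(BJ)/def2-SVP in the gas phase.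

Now the shifts, in the same order of levels. Set against B3LYP-D3(BJ)/def2-SVP, B3LYP/def2-SVP//B3LYP-D3(BJ)/def2-SVP raises the barrier, counted from the separated molecules, by 3.7 kcal/mol, both in electronic energy in the gas phase. Set against B3LYP-D3(BJ)/def2-SVP, M06-2X/def2-TZVP//B3LYP-D3(BJ)/def2-SVP raises the barrier, counted from the separated molecules, by 7.7 kcal/mol, both in electronic energy in the gas phase. Set against B3LYP-D3(BJ)/def2-SVP, ωB97M-V/def2-TZVP//B3LYP-D3(BJ)/def2-SVP raises the barrier, counted from the separated molecules, by 6.4 kcal/mol, both in electronic energy in the gas phase.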